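Look at what hangs on the reacting atoms in `C1CC1[C:3]#[N+:4][O-:9].N#C[C:5]#[C:6]C#N>>N#C[c:5]1[c:3](C2CC2)[n:4][o:9][c:6]1C#N`: C3 carries a cyclopropyl ring, and C5 and C6 each carry a cyano group through its carbon. The step drawn here, read from left to right, is a 1,3-dipolar cycloaddition of a nitrile oxide to an alkyne. None of the carbons C3, C5 and C6 bears a hydrogen. Two molecules stand on the left. The nitrile oxide `[O-:9][N+:4]#[C:3]C1CC1` has the chain C3, N4, O9, with a triple bond between C3 and N4, a formal plus charge on N4 and a formal minus charge on O9. The alkyne `N#C[C:5]#[C:6]C#N` has its triple bond between C5 and C6, and its two ends are alike: swapping C5 and C6 gives the same molecule. One molecule stands on the right, `N#C[c:6]1[o:9][n:4][c:3](C2CC2)[c:5]1C#N`, which has no formal charges and is built on a ring of five atoms: C3, N4, O9, C6 and C5. Two bonds are new: C3-C5 joins the carbon end of the nitrile oxide to one alkyne carbon, and O9-C6 joins its oxygen end to the other. No bond is gone as drawn: C3-N4 is a triple bond on the left and a ring bond on the right, and the same goes for C5-C6.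

Each reaction energy is taken between the separate, relaxed molecules of the two sides; both levels are run on one set of geometries, from B3LYP-D3(BJ)/def2-SVP; all energies are electronic energies in the gas phase. From B3LYP/def2-SVP to B3LYP-D3(BJ)/def2-SVP this step's reaction energy goes from -70.0 kcal/mol to -76.4 kcal/mol: the reaction energy shifts by -6.4 kcal/mol. Within the class, over 373 counted steps, shifts run from -8.4 kcal/mol to -5.3 kcal/mol in eight cases of ten, with a median of -6.9 kcal/mol; among those counted, this step lies inside that span. On a further step of the class, the estimate of the reaction energy at B3LYP-D3(BJ)/def2-SVP is the value at B3LYP/def2-SVP less 6.9 kcal/mol, allowing 1.6 kcal/mol, as far as that span reaches from the median; that margin is on the change of level alone. On this step: -70.0 kcal/mol less 6.9 kcal/mol gives -76.9 kcal/mol, where B3LYP-D3(BJ)/def2-SVP gives -76.4 kcal/mol; the two values lie 0.5 kcal/mol apart, inside the margin; the rule aside, 6.4 kcal/mol separates the value at B3LYP/def2-SVP from the value at B3LYP-D3(BJ)/def2-SVP.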